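`Fc1cccc(/[CH:6]=[CH:2]/[CH2:4][B:5](Cl)Cl)c1>>Fc1cccc([C@H:6]([CH:2]=[CH2:4])[B:5](Cl)Cl)c1`

`C[Si](C)(C)/[CH:6]=[CH:2]/[CH2:4][B:5](Cl)Cl>>C[Si](C)(C)[C@H:6]([CH:2]=[CH2:4])[B:5](Cl)Cl`

One class holds both reactions shown: taken from left to right as drawn, either one is a 1,3-borotropic shift of an allylboron compound.

Both reactions share the three-carbon chain of C4, C2 and C6, and the boron atom B5 carries its two chlorine atoms on each side. On the left-hand side of each reaction, B5 is bonded to the methylene carbon C4, and a trans double bond joins C2 to C6. On the right-hand side, C6 is a stereocentre bonded to B5, C2, one hydrogen and the varied group, and C4 is the terminal carbon of a vinyl group on C6. For the 3-fluorophenyl member and the trimethylsilyl member alike, B5-C6 forms and B5-C4 breaks; C2-C6 drops to a single bond and C4-C2 rises to a double bond. The one group that is changed stands on C6. In the 3-fluorophenyl member it is a benzene ring joined to C6 through one ring carbon, with fluorine on the ring carbon meta to that junction. In the trimethylsilyl member it is a silicon atom bearing three methyl groups, itself bonded to C6. On both sides the group stands on an atom whose bonds change: on the left-hand side C6 is an alkene carbon with no bond to boron, and on the right-hand side C6 holds B5.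

A reaction energy is, for both members, the difference between the reactant and the product, each at its lowest located minimum, left-hand side subtracted from right-hand side; structures are not part of the comparison: reactants and products are those optimised at B3LYP-D3(BJ)/def2-SVP for both levels; only the level changes; the reaction energies stay electronic and in the gas phase; a difference of 1.0 kcal/mol or less is too close to call; above that, the lower reaction energy is the more negative or less positive one.

Taken at B3LYP/def2-SVP, the reaction energy is 8.4 kcal/mol in the 3-fluorophenyl member's case and -1.5 kcal/mol in the trimethylsilyl member's; the two differ by 9.9 kcal/mol, with the trimethylsilyl member the lower.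

At B3LYP-D3(BJ)/def2-SVP the reaction energy of the 3-fluorophenyl member is 5.9 kcal/mol and that of the trimethylsilyl member -5.6 kcal/mol; the trimethylsilyl member's reaction energy is the lower of the two, by 11.5 kcal/mol.

Subtracting the 3-fluorophenyl member's reaction energy from the trimethylsilyl member's gives the energy of a formal exchange: the trimethylsilyl member's reaction forwards, the 3-fluorophenyl member's backwards.

From B3LYP/def2-SVP to B3LYP-D3(BJ)/def2-SVP, -2.5 kcal/mol is the shift of the 3-fluorophenyl member's reaction energy and -4.1 kcal/mol that of the trimethylsilyl member's; the difference was -9.9 kcal/mol and becomes -11.5 kcal/mol: a change of 1.6 kcal/mol.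

For this class the count runs over 89 pairs, which draw on 90 reactions: the median shift of a reaction energy is 2.2 kcal/mol in size, the median change of a difference 1.5 kcal/mol; eight in ten differences change by 2.3 kcal/mol or less; a lower member can be named at B3LYP/def2-SVP in 69 pairs: at B3LYP-D3(BJ)/def2-SVP the same member is lower in 67, the other in none, and the call is too close in 2; this pair is part of that count.

For one more pair from the class, estimate the difference at B3LYP-D3(BJ)/def2-SVP by the one at B3LYP/def2-SVP; eight times out of ten the two lie within 2.3 kcal/mol; of the 69 ranked pairs the ranking survives in 67; single reaction energies are shifted more, but less than twice as much: 2.2 kcal/mol against 1.5 kcal/mol in the median; the counts compare one setting with the other and give no verdict on either level.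

Carried over unchanged, this pair's difference would be off by 1.6 kcal/mol, within the 2.3 kcal/mol allowed; and the trimethylsilyl member keeps the lower reaction energy from B3LYP/def2-SVP to B3LYP-D3(BJ)/def2-SVP.

How often such an estimate holds was counted on some computed cases of the class; for further cases it may hold less often.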